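You ask: how high is the barrier of this step, and what does that one number mean?

Look at the drawing first: `CC(=O)[CH:3]=[N+:4]=[N-:6].CO[C:5]#[CH:2]>>CO[C:5]1=[CH:2][N:6]=[N:4][C@@H:3]1C(C)=O`. C3 carries an acetyl group and a hydrogen, and N4 links it to the end nitrogen N6. In the other partner, C5 carries a methoxy group and C2 carries a hydrogen. The new bonds are C3-C5 and N6-C2, so a ring of five atoms closes: C3, N4, N6, C2 and C5.

The step drawn here, read from left to right, is a 1,3-dipolar cycloaddition of a diazo compound to an alkyne.

The forecaster reasoned that the acetyl group on C3 would draw electron density out of the diazo unit, while the methoxy group on C5 would donate into the alkyne. The two partners should match, so the barrier should lie below that of an unactivated alkyne-diazo pairing. The alkyne would still have to bend and the diazo unit would have to fold, so some barrier should remain. The forecaster expected the step to run downhill because the triple bond would be consumed.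

What follows is electronic energy at ωB97M-V/def2-TZVP on geometries from B3LYP-D3(BJ)/def2-SVP in the gas phase, with each barrier counted from the separated molecules, wherever nothing else is named.

The calculation gives a barrier of 19.1 kcal/mol at ωB97M-V/def2-TZVP//B3LYP-D3(BJ)/def2-SVP in the gas phase, in electronic energy, above the separated molecules. On the height itself, the blind forecast of 15.0 kcal/mol for the barrier in electronic energy above the separated molecules at ωB97M-V/def2-TZVP//B3LYP-D3(BJ)/def2-SVP in the gas phase came out 4.1 kcal/mol too low.

Now take the kinds of energy one at a time. Zero-point energy comes in with a barrier of 20.0 kcal/mol at ωB97M-V/def2-TZVP//B3LYP-D3(BJ)/def2-SVP in the gas phase, in electronic energy with zero-point energy, above the separated molecules. Enthalpy follows with a barrier of 19.4 kcal/mol at ωB97M-V/def2-TZVP//B3LYP-D3(BJ)/def2-SVP in the gas phase, in enthalpy, above the separated molecules. Free energy brings a barrier of 32.8 kcal/mol at ωB97M-V/def2-TZVP//B3LYP-D3(BJ)/def2-SVP in the gas phase, in free energy (harmonic, 1 atm), above the separated molecules. At B3LYP-D3(BJ)/def2-SVP in the gas phase, free energy (harmonic, 1 atm) in place of electronic energy raises the barrier, counted from the separated molecules, by 13.7 kcal/mol.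

The treatment of low modes after Grimme gives each vibration an entropy between that of a harmonic oscillator and that of a free rotor, closer to the rotor the softer the vibration, while zero-point energy and enthalpy stay harmonic. That treatment yields a barrier of 32.9 kcal/mol at ωB97M-V/def2-TZVP//B3LYP-D3(BJ)/def2-SVP in the gas phase, in free energy (low modes after Grimme, 1 atm), above the separated molecules. The standard state is the remaining choice, and it brings a barrier of 30.9 kcal/mol at ωB97M-V/def2-TZVP//B3LYP-D3(BJ)/def2-SVP in the gas phase, in free energy (harmonic, 1 M), above the separated molecules. With the Grimme treatment, that state gives a barrier of 31.0 kcal/mol at ωB97M-V/def2-TZVP//B3LYP-D3(BJ)/def2-SVP in the gas phase, in free energy (low modes after Grimme, 1 M), above the separated molecules.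

Next comes the starting point of the count. The two partners can be counted apart or from the complex that they form. Counted from the complex of the two partners the barrier in electronic energy at B3LYP-D3(BJ)/def2-SVP in the gas phase is 7.8 kcal/mol higher than counted from the separated molecules. One caution: in a basis of this size each partner borrows the other's basis functions once the two are close, which lowers the complex and the transition state by a few kcal/mol against the separated molecules (basis-set superposition). This complex is the minimum at the reactant end of the path. From it the climb comes out as a barrier of 24.8 kcal/mol at ωB97M-V/def2-TZVP//B3LYP-D3(BJ)/def2-SVP in the gas phase, in electronic energy, above the complex of the two partners. Free energy from the same complex comes to a barrier of 27.3 kcal/mol at ωB97M-V/def2-TZVP//B3LYP-D3(BJ)/def2-SVP in the gas phase, in free energy (harmonic, 1 M), above the complex of the two partners.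

Now to where the step leads. The two sides show a -56.2 kcal/mol reaction energy at ωB97M-V/def2-TZVP//B3LYP-D3(BJ)/def2-SVP in the gas phase, in electronic energy, between the separate, relaxed molecules of the two sides. The blind forecast of -50.0 kcal/mol for the reaction energy in electronic energy between the separate, relaxed molecules of the two sides at ωB97M-V/def2-TZVP//B3LYP-D3(BJ)/def2-SVP in the gas phase came out 6.2 kcal/mol too high. The path has a -47.8 kcal/mol reaction energy at ωB97M-V/def2-TZVP//B3LYP-D3(BJ)/def2-SVP in the gas phase, in electronic energy, between the minima at the two ends of the path. The same path shows a -43.9 kcal/mol reaction energy at B3LYP-D3(BJ)/def2-SVP in the gas phase, in electronic energy, between the minima at the two ends of the path.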